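The ring of atoms in which the bonds change holds four atoms at the saddle point of the reaction `C[CH2:2]C.N[CH:9]=[O:6]>>C[CH:2](C)[C@H:9](N)[OH:6]`. The class of this step gathers steps that start from two molecules, drawn from a public data set and recomputed at one level, in each of which, as here, a carbon-carbon bond forms, a hydrogen-oxygen bond forms, a carbon-hydrogen bond breaks and a carbon-oxygen double bond becomes a single bond. The sorting looks at the changing bonds and at which of them share an atom, at nothing beyond in the molecules; the members hold up to 10 non-hydrogen atoms.

One molecule, `C[CH2:2]C`, is propane, a chain of three carbon atoms joined by single bonds. Its central carbon, C2, carries two methyl groups and two hydrogens, and H2 is one of these hydrogens. The other molecule, `N[CH:9]=[O:6]`, is formamide: C9 carries an amino group and one hydrogen and is doubly bonded to O6, the sole oxygen of the molecule. Neither molecule bears a formal charge, and neither contains a ring as drawn. Going round the four-membered ring at the saddle point, C2 meets C9, C9 is bonded to O6, O6 meets H2, and H2 is bonded to C2. C2-H2 breaks, and H2 passes to O6, where H2-O6 forms. C2-C9 forms in the same step, and C9-O6 drops to a single bond. The single product, `C[CH:2](C)[C@H:9](N)[OH:6]`, holds every atom of both molecules. C2 now bears two methyl groups, one hydrogen and C9. C9 bears the amino group, one hydrogen, C2 and O6 and is a stereocentre with one configuration drawn. O6 now carries the former H2 as a hydroxyl group.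

The two barriers are taken from the separated molecules; one level serves throughout, B3LYP-D3(BJ)/def2-SVP, for geometries and harmonic frequencies too; free energies are for ideal gases at 1 atm each, 298.15 K; in this class two molecules meet at the saddle point. To the electronic barrier are added the changes in zero-point energy and thermal enthalpy and the entropy term, which is minus the temperature times the change in entropy. This step has an electronic barrier of 78.3 kcal/mol; in free energy it stands at 86.5 kcal/mol: a correction of +8.2 kcal/mol. +11.0 kcal/mol is the entropy term by itself: where two molecules moved and turned freely, one unit does so at the saddle point, and the rest has become vibration. 86 steps counted for the class: a median correction of +9.3 kcal/mol, four in five between +7.4 kcal/mol and +10.7 kcal/mol; this step's correction lies inside that range. To estimate a further step of this class, add 9.3 kcal/mol to its electronic barrier and expect to be within 1.9 kcal/mol, as for at least four in five counted steps. On this step the rule predicts 87.6 kcal/mol, the calculation finds 86.5 kcal/mol, 1.1 kcal/mol away, inside the margin.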